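How far does the barrier of this azide and alkyne step differ from level to level of theory?

The azide `[N-:7]=[N+:3]=[N:6]c1ccc(Cl)cc1` carries a benzene ring on N6, with chlorine para to that nitrogen; N3 bears the formal positive charge and N7 the formal negative charge. The alkyne `[CH:5]#[C:1]CC` has an ethyl group on C1 and a hydrogen on C5. The whole step is drawn as `Clc1ccc([N:6]=[N+:3]=[N-:7])cc1.CC[C:1]#[CH:5]>>CC[c:1]1[n:6](-c2ccc(Cl)cc2)[n:3][n:7][cH:5]1`. Two bonds form, N6-C1 and N7-C5. The product `CC[c:1]1[cH:5][n:7][n:3][n:6]1-c1ccc(Cl)cc1` holds a five-membered ring of C1, N6, N3, N7 and C5, with the benzene ring on N6 and the ethyl group on C1. The step drawn here, read from left to right, is a 1,3-dipolar cycloaddition of an azide to an alkyne.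

The saddle point and the minima on both sides were optimised at B3LYP-D3(BJ)/def2-SVP, and every other level here is a single point on those structures. At the saddle point, the reacting atoms form a ring of five atoms. What barrier does the geometry's own level give? What does each other level do to that barrier? What reaction energy comes out at each level?

Energies are given in electronic energy at B3LYP-D3(BJ)/def2-SVP in the gas phase and a barrier is counted from the separated molecules, unless something else is named.

The shifts come first, beginning with the levels that share the basis set of the geometry's own level. For the opening case, set against B3LYP-D3(BJ)/def2-SVP, B3LYP/def2-SVP//B3LYP-D3(BJ)/def2-SVP raises the barrier, counted from the separated molecules, by 6.2 kcal/mol; both barriers are in electronic energy in the gas phase. Next in that basis set, set against B3LYP-D3(BJ)/def2-SVP, PBE0-D3(BJ)/def2-SVP//B3LYP-D3(BJ)/def2-SVP moves the barrier, counted from the separated molecules, by 0.1 kcal/mol: the two values count as about the same; both barriers are in electronic energy in the gas phase. Then, still in that basis set, set against B3LYP-D3(BJ)/def2-SVP, ωB97X-D/def2-SVP//B3LYP-D3(BJ)/def2-SVP raises the barrier, counted from the separated molecules, by 4.3 kcal/mol; both barriers are in electronic energy in the gas phase. The remaining two levels use another basis set. With the functional just named, set against B3LYP-D3(BJ)/def2-SVP, ωB97X-D/def2-TZVP//B3LYP-D3(BJ)/def2-SVP raises the barrier, counted from the separated molecules, by 7.7 kcal/mol; both barriers are in electronic energy in the gas phase. Finally, set against B3LYP-D3(BJ)/def2-SVP, M06-2X/def2-TZVP//B3LYP-D3(BJ)/def2-SVP raises the barrier, counted from the separated molecules, by 8.7 kcal/mol; both barriers are in electronic energy in the gas phase.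

Now the barriers themselves, in the same order. The step has a 13.6 kcal/mol barrier at B3LYP-D3(BJ)/def2-SVP in the gas phase, in electronic energy, above the separated molecules. Then comes a 19.8 kcal/mol barrier at B3LYP/def2-SVP//B3LYP-D3(BJ)/def2-SVP in the gas phase, in electronic energy, above the separated molecules. The saddle point next carries a 13.7 kcal/mol barrier at PBE0-D3(BJ)/def2-SVP//B3LYP-D3(BJ)/def2-SVP in the gas phase, in electronic energy, above the separated molecules. Then stands a 17.9 kcal/mol barrier at ωB97X-D/def2-SVP//B3LYP-D3(BJ)/def2-SVP in the gas phase, in electronic energy, above the separated molecules. In the other basis set, the step has a 21.3 kcal/mol barrier at ωB97X-D/def2-TZVP//B3LYP-D3(BJ)/def2-SVP in the gas phase, in electronic energy, above the separated molecules. The series closes on a 22.3 kcal/mol barrier at M06-2X/def2-TZVP//B3LYP-D3(BJ)/def2-SVP in the gas phase, in electronic energy, above the separated molecules.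

Now the reaction energies, again in that order. The step from azide and alkyne to the ring product has a -69.9 kcal/mol reaction energy at B3LYP-D3(BJ)/def2-SVP in the gas phase, in electronic energy, between the separate, relaxed molecules of the two sides. Then comes a -62.9 kcal/mol reaction energy at B3LYP/def2-SVP//B3LYP-D3(BJ)/def2-SVP in the gas phase, in electronic energy, between the separate, relaxed molecules of the two sides. The calculation next yields a -78.9 kcal/mol reaction energy at PBE0-D3(BJ)/def2-SVP//B3LYP-D3(BJ)/def2-SVP in the gas phase, in electronic energy, between the separate, relaxed molecules of the two sides. Then stands a -76.9 kcal/mol reaction energy at ωB97X-D/def2-SVP//B3LYP-D3(BJ)/def2-SVP in the gas phase, in electronic energy, between the separate, relaxed molecules of the two sides. In the other basis set, the step has a -69.7 kcal/mol reaction energy at ωB97X-D/def2-TZVP//B3LYP-D3(BJ)/def2-SVP in the gas phase, in electronic energy, between the separate, relaxed molecules of the two sides. The series closes on a -67.0 kcal/mol reaction energy at M06-2X/def2-TZVP//B3LYP-D3(BJ)/def2-SVP in the gas phase, in electronic energy, between the separate, relaxed molecules of the two sides.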